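The question is how high the barrier of the step `FC(F)(F)[C:5]1=[C:9](c2ccncc2)[C@H:7]2CC[C@@H:8]1[C:6]2=[O:1]>>[O+:1]#[C-:6].FC(F)(F)[C:5]1=[CH:8]CC[CH:7]=[C:9]1c1ccncc1` stands and what its transition state looks like.

The forecaster's first thought was that this ketone should give up its carbonyl bridge comparatively easily. As drawn, from left to right, this step is a cheletropic loss of carbon monoxide from a cyclic ketone to a diene. As drawn, C6 carries O1 and spans the bridgeheads C7 and C8. A second bridge between them holds the double bond C5-C9, and a third consists of two methylene groups. C9 bears the pyridyl group and C5 bears the trifluoromethyl group. The bonds C7-C6 and C8-C6 break, C6 and O1 leave as carbon monoxide, C6-O1 rises to a triple bond, C7-C9 and C5-C8 rise to double bonds, and C5-C9 drops to a single bond. The ring left behind has six members.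

The forecaster reasoned that opening the bridge would bring relief at the bridgeheads. It thought the product would gain a conjugated diene. The forecaster argued that conjugation with the pyridyl group on C9 and the trifluoromethyl group on C5 should lower the product energy, but it was mistaken about the trifluoromethyl group, which has no π system to conjugate. In the forecaster's view, that conjugation should also pull the barrier down a little.

The forecaster expected the two breaking bonds to stretch unequally. It reasoned that partial breaking of C7-C6 would leave radical or allylic character at C7, next to C9. It judged that the pyridyl group on C9 would stabilise such character better than the trifluoromethyl-bearing C5 would support it at C8, which is probably mistaken, since C9 is the middle carbon of the allyl unit C7-C9-C5 and a group there gives little stabilisation. On the forecaster's premise, C7-C6 should be the longer bond at the transition state, with C8-C6 lagging slightly behind. The forecaster reasoned that bond breaking would be substantially advanced while the diene would not yet be planar. It also assumed that the step would be moderately exothermic. Both points should place the transition state roughly midway along the path.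

Energies are given in electronic energy at ωB97M-V/def2-TZVP//B3LYP-D3(BJ)/def2-SVP in the gas phase, unless something else is named, and a barrier is counted from the reactant at its lowest located minimum. How high is the climb to the saddle point? Keeping the structures of the saddle point and of the minima on both sides as B3LYP-D3(BJ)/def2-SVP gave them, the barrier in electronic energy above the reactant at its lowest located minimum in the gas phase is 34.7 kcal/mol at B3LYP-D3(BJ)/def2-SVP, 34.8 kcal/mol at M06-2X/def2-TZVP, 40.0 kcal/mol at ωB97X-D/6-311+G(d,p), 42.3 kcal/mol at ωB97X-D/def2-SVP and 37.3 kcal/mol at ωB97M-V/def2-TZVP. The blind forecast of 32.0 kcal/mol for the barrier in electronic energy above the reactant at its lowest located minimum at ωB97M-V/def2-TZVP//B3LYP-D3(BJ)/def2-SVP in the gas phase lies 5.3 kcal/mol under the calculated value.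

With the height in hand, the answer moves to the geometry. How far does C6 stand from each bridgehead at the saddle point? The optimised structures have C7-C6 at 1.55 Å at the reactant end of the path and C7-C6 at 2.08 Å at the transition state. The forecast of 2.15 Å for C7-C6 is 0.07 Å longer than the calculated value and counts as a hit. The partner bond shows C8-C6 at 1.55 Å at the reactant end of the path and C8-C6 at 2.13 Å at the transition state. The forecast of 2.02 Å for C8-C6 is 0.11 Å shorter than the calculated value and counts as a hit. C7-C6 at the transition state, 2.08 Å, is shorter than C8-C6, 2.13 Å.

The electronic side of the step comes next. The charges are IAO charges and the bond orders are of Wiberg's kind, in the IAO basis, at B3LYP-D3(BJ)/def2-SVP. The two bonds to C6 carry a bond order of 0.41 for C7-C6 at the transition state and a bond order of 0.38 for C8-C6. The bonds of the six-membered ring carry a bond order of 1.35 for C7-C9, a bond order of 1.37 for C5-C8 and a bond order of 1.33 for C9-C5. The departing carbonyl group has a bond order of 2.25 for C6-O1. Its carbon appears as C6 with a charge of 0.40 e at the reactant end of the path and C6 with a charge of 0.20 e at the transition state. One bridgehead appears as C7 with a charge of -0.16 e at the reactant end of the path and C7 with a charge of -0.11 e at the transition state. The other appears as C8 with a charge of -0.16 e at the reactant end of the path and C8 with a charge of -0.10 e at the transition state.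

What motion carries the molecule across the saddle point? The calculation assigns it a single imaginary frequency of 477i cm-1. C7-C6 makes up 55% of the stretching of the two breaking bonds in the imaginary mode, and C8-C6 makes up 45% of the stretching of the two breaking bonds in the imaginary mode. Along the path the bonds change in one stage, and along the path C8-C6 and C7-C6 change together. At the transition state, C8-C6 and C7-C6 are about equally far along.

Where, then, does the transition state sit on the path? C7-C6 has made 56% of its change in bond order at the transition state, and C8-C6 has made 58% of its change in bond order. On average the two breaking bonds stand at 57% of their change in bond order. The blind forecast that the transition state would be central holds: the transition state is central.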